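I start with the molecule as drawn: `CC(C)[CH2:2][C:6]1([Se@:1](C)=[O:8])CC[CH2:3]1`. One ring carbon bears a selenium atom. That selenium bears a methyl group and an oxygen. The same ring carbon also bears a chain ending in an isopropyl group. The ring has four carbons.

Now I name the atoms. The carbon with the selenium is C6, the selenium is Se1, and its oxygen is O8. I look at the neighbours of C6 for a hydrogen that O8 could take. There are two kinds. One is on the chain methylene. The other is on a ring methylene. That is the fork.

I take the chain first. Path 1 is drawn as `CC(C)[CH2:2][C:6]1([Se@:1](C)=[O:8])CCC1>>CC(C)[CH:2]=[C:6]1CCC1.C[Se:1][OH:8]`. Here C2 is the chain methylene, and H2 sits on it. H2-O8 forms. H2-C2 breaks. C6-Se1 breaks. C2-C6 rises to a double bond, and Se1-O8 drops to a single bond. I get `CC(C)C=C1CCC1`, with the double bond reaching out of the ring, and `C[Se]O` as the selenium fragment.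

Now the ring. Path 2 is drawn as `CC(C)C[C:6]1([Se@:1](C)=[O:8])CC[CH2:3]1>>CC(C)C[C:6]1=[CH:3]CC1.C[Se:1][OH:8]`. Here C3 is the ring methylene, and H3 sits on it. H3-O8 forms. H3-C3 breaks. C6-Se1 breaks. C3-C6 rises to a double bond, and Se1-O8 drops to a single bond. I get `CC(C)CC1=CCC1`, with the double bond inside the ring, and `C[Se]O` again as the selenium fragment. The bond changes match in kind. Only the hydrogen and the position of the double bond differ.

What could separate the two? The forecaster reasoned that a double bond inside so small a ring would be costly. It expected that cost to be felt already at the transition state. A double bond reaching out of the ring should carry a smaller penalty, since C2 would stand free of the ring. The forecaster thought that the ring would hold H3 in place at little cost. It expected the chain on path 1 to pay something for turning H2 toward the oxygen. The forecaster judged that this would narrow the gap and leave the ring penalty in charge. The forecaster expected that path 1 would have the lower barrier. It also guessed a size for the gap.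

What follows is electronic energy at ωB97M-V/def2-TZVP on geometries from B3LYP-D3(BJ)/def2-SVP in the gas phase, with each barrier counted from the reactant at its lowest located minimum, wherever nothing else is named. The blind forecast that path 1 would have the lower barrier holds: the barrier in electronic energy above the reactant at its lowest located minimum at ωB97M-V/def2-TZVP//B3LYP-D3(BJ)/def2-SVP in the gas phase on path 1, 28.0 kcal/mol, is lower than that on path 2, 29.5 kcal/mol. On the size of the gap, the blind forecast of 3.0 kcal/mol for the gap by which path 1 would lie below the other, both barriers taken in electronic energy above the reactant at its lowest located minimum at ωB97M-V/def2-TZVP//B3LYP-D3(BJ)/def2-SVP in the gas phase, came out 1.5 kcal/mol too large, which counts as a hit.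

I fix the outcome before going on. Path 1 is favoured over path 2, of the paths computed. In the calculation, the barrier in electronic energy above the reactant at its lowest located minimum at ωB97M-V/def2-TZVP//B3LYP-D3(BJ)/def2-SVP in the gas phase of path 1 lies 1.5 kcal/mol below that of path 2.

Next I look inside the transition states. By bond order is meant the Wiberg bond order in the IAO basis, by charge the IAO charge, at B3LYP-D3(BJ)/def2-SVP. I begin with the hydrogen in transit on path 1. At the transition state of path 1, H2-C2 and H2-O8 are about equally far along. I ask the same of path 2. At the transition state of path 2, H3-C3 and H3-O8 are about equally far along.

Where on the path do the two saddle points stand? The transition state is central in both paths. I check the remaining measures now. The two paths are about the same in the mean share of their change in bond order that the three forming and breaking bonds have made, the charge on C6, the charge on Se1, the charge on O8 and the synchronicity, all at the transition state.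

I turn to the atoms that differ between the paths, the hydrogen in transit and the carbon giving it up. Path 1 shows a charge of 0.22 e on H2 at the transition state of path 1 and a charge of -0.29 e on C2. Path 2 shows a charge of 0.23 e on H3 at the transition state of path 2 and a charge of -0.29 e on C3.

Now I go to the far end of each path, the separated products. The reaction energy in electronic energy between the separate, relaxed molecules of the two sides at ωB97M-V/def2-TZVP//B3LYP-D3(BJ)/def2-SVP in the gas phase on path 2, 5.6 kcal/mol, is higher than that on path 1, 4.2 kcal/mol.

One comparison remains, and it returns to the barriers. The barrier in electronic energy above the reactant at its lowest located minimum at B3LYP-D3(BJ)/def2-SVP in the gas phase on path 2, 20.0 kcal/mol, and that on path 1, 19.8 kcal/mol, are about the same.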